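Let us start with what stands on the board. The diene `[CH2:8]=[CH:6][C:9](=[CH2:2])Cl` carries a chlorine on C9, an inner carbon, and its two ends, C2 and C8, are plain methylene groups. The alkene `[CH2:1]=[C:5](Cl)C(=O)OC` has both a chlorine and a methyl ester group on C5, while C1 is an unsubstituted methylene end. In the product `COC(=O)[C@@:5]1(Cl)[CH2:1][CH2:8][CH:6]=[C:9](Cl)[CH2:2]1` a six-membered ring is drawn. C8-C1 forms and C2-C5 forms. C8-C6, C9-C2 and C1-C5 each drop to a single bond, and C6-C9 rises to a double bond. At the saddle point the reacting atoms make a ring of six atoms, the approach is exo and the diene is s-cis.

How high is the barrier of this step? And which number do we mean when we say that? We fix a convention before anything else: the level is ωB97M-V/def2-TZVP//B3LYP-D3(BJ)/def2-SVP in the gas phase and the energies are given in electronic energy, unless something else is named; a barrier is counted from the separated molecules.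

In that convention the saddle point has a barrier of 18.4 kcal/mol in electronic energy above the separated molecules at ωB97M-V/def2-TZVP//B3LYP-D3(BJ)/def2-SVP in the gas phase. Now we walk through the kinds of energy. With the vibrational ground state included we get a barrier of 19.8 kcal/mol in electronic energy with zero-point energy above the separated molecules at ωB97M-V/def2-TZVP//B3LYP-D3(BJ)/def2-SVP in the gas phase. Next on the board comes a barrier of 19.3 kcal/mol in enthalpy above the separated molecules at ωB97M-V/def2-TZVP//B3LYP-D3(BJ)/def2-SVP in the gas phase. What does the step to free energy do? The calculation finds a barrier of 33.1 kcal/mol in free energy (harmonic, 1 atm) above the separated molecules at ωB97M-V/def2-TZVP//B3LYP-D3(BJ)/def2-SVP in the gas phase.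

Then the soft vibrations. In the treatment after Grimme the entropy of each vibration lies between that of a harmonic oscillator and that of a free rotor, closer to the rotor the softer the vibration is, while zero-point energy and enthalpy stay harmonic. Treated this way, the same saddle point shows a barrier of 33.8 kcal/mol in free energy (low modes after Grimme, 1 atm) above the separated molecules at ωB97M-V/def2-TZVP//B3LYP-D3(BJ)/def2-SVP in the gas phase. Changing the standard state as well, we write a barrier of 31.9 kcal/mol in free energy (low modes after Grimme, 1 M) above the separated molecules at ωB97M-V/def2-TZVP//B3LYP-D3(BJ)/def2-SVP in the gas phase.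

What do other levels make of the same geometries? Side by side, keeping the structures of the saddle point and of the minima on both sides as B3LYP-D3(BJ)/def2-SVP gave them, the barrier in electronic energy above the separated molecules in the gas phase is 11.5 kcal/mol at B3LYP-D3(BJ)/def2-SVP, 15.1 kcal/mol at B3LYP-D3(BJ)/def2-TZVP, 17.7 kcal/mol at ωB97X-D/6-311+G(d,p), 19.6 kcal/mol at ωB97X-D/def2-TZVP and 18.4 kcal/mol at ωB97M-V/def2-TZVP. Against the level of the geometry itself, set against B3LYP-D3(BJ)/def2-SVP, B3LYP-D3(BJ)/def2-TZVP//B3LYP-D3(BJ)/def2-SVP raises the barrier, counted from the separated molecules, by 3.6 kcal/mol, both in electronic energy in the gas phase. With another functional, set against B3LYP-D3(BJ)/def2-SVP, ωB97X-D/6-311+G(d,p)//B3LYP-D3(BJ)/def2-SVP raises the barrier, counted from the separated molecules, by 6.2 kcal/mol, both in electronic energy in the gas phase. In the same way, set against B3LYP-D3(BJ)/def2-SVP, ωB97X-D/def2-TZVP//B3LYP-D3(BJ)/def2-SVP raises the barrier, counted from the separated molecules, by 8.1 kcal/mol, both in electronic energy in the gas phase.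

The medium is what remains. For the polar continuum, going from the gas phase to a conductor-like polarizable continuum model of acetonitrile at B3LYP-D3(BJ)/def2-SVP, in electronic energy, moves the barrier, counted from the separated molecules, by 0.2 kcal/mol, which counts as about the same. For toluene in the same kind of model, going from the gas phase to a conductor-like polarizable continuum model of toluene at B3LYP-D3(BJ)/def2-SVP, in electronic energy, moves the barrier, counted from the separated molecules, by 0.1 kcal/mol, which counts as about the same. And finally, going from the gas phase to the SMD (solvation model based on density) continuum model of toluene at B3LYP-D3(BJ)/def2-SVP, in electronic energy, moves the barrier, counted from the separated molecules, by 0.5 kcal/mol, which counts as about the same.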